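The question: for the step `COC(OC)[C:8]#[C:3][C@H:1](C)[O:5][S:6]C>>COC(OC)[C:8](=[C:3]=[CH:1]C)[S@:6](C)=[O:5]`, what barrier and what reaction energy does each of three levels of theory give on a shared set of optimised structures?

C1 carries a methyl group and a hydrogen, is bonded to O5, and is joined to C3 of the triple bond. O5 is bonded to S6, and S6 carries a methyl group. C8, the other end of the triple bond, carries a dimethoxymethyl group. The step drawn here, read from left to right, is a [2,3]-sigmatropic rearrangement of a propargylic sulfenate to an allenyl sulfoxide. C8-S6 forms and C1-O5 breaks. C3-C1 rises to a double bond and O5-S6 rises to a double bond, while C8-C3 is drawn triple on the left and double on the right. At the saddle point the reacting atoms form a ring of five atoms.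

The saddle point and the minima on both sides were optimised at B3LYP-D3(BJ)/def2-SVP, and each other level is a single point on those structures. How high is the saddle point at the level of the optimisation, and what do the other two levels give? On which side of the reactant does the product lie at each level?

The setting, unless another is named: electronic energy, B3LYP-D3(BJ)/def2-SVP, the gas phase, with a barrier measured from the reactant at its lowest located minimum. For this step the calculation arrives at a barrier that comes to 18.1 kcal/mol above the reactant at its lowest located minimum, in electronic energy at B3LYP-D3(BJ)/def2-SVP in the gas phase. The next level keeps the functional and changes the basis set. Its single point yields a barrier that comes to 13.8 kcal/mol above the reactant at its lowest located minimum, in electronic energy at B3LYP-D3(BJ)/def2-TZVP//B3LYP-D3(BJ)/def2-SVP in the gas phase. The remaining level keeps the basis set and changes the functional. Here the saddle point stands at a barrier that comes to 22.0 kcal/mol above the reactant at its lowest located minimum, in electronic energy at ωB97X-D/def2-SVP//B3LYP-D3(BJ)/def2-SVP in the gas phase.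

Now the two ends of the step, the reactant with C1-O5 intact and the product with C8-S6 in place. The level of the optimisation assigns a reaction energy of 4.6 kcal/mol between the reactant and the product, each at its lowest located minimum, in electronic energy at B3LYP-D3(BJ)/def2-SVP in the gas phase. The single point with the changed basis set yields a reaction energy of -7.6 kcal/mol between the reactant and the product, each at its lowest located minimum, in electronic energy at B3LYP-D3(BJ)/def2-TZVP//B3LYP-D3(BJ)/def2-SVP in the gas phase. The single point with the changed functional yields a reaction energy of 6.6 kcal/mol between the reactant and the product, each at its lowest located minimum, in electronic energy at ωB97X-D/def2-SVP//B3LYP-D3(BJ)/def2-SVP in the gas phase.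

How far does each barrier lie from that of the optimisation level? Taking the basis set change, with B3LYP-D3(BJ)/def2-SVP as the reference, B3LYP-D3(BJ)/def2-TZVP//B3LYP-D3(BJ)/def2-SVP gives a barrier, counted from the reactant at its lowest located minimum, that is 4.3 kcal/mol lower, in electronic energy in the gas phase. Taking the change of functional, with B3LYP-D3(BJ)/def2-SVP as the reference, ωB97X-D/def2-SVP//B3LYP-D3(BJ)/def2-SVP gives a barrier, counted from the reactant at its lowest located minimum, that is 3.9 kcal/mol higher, in electronic energy in the gas phase.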